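Student: Which groups sit at the reacting atoms of this step, and what changes between its two sides?

Tutor: Start with the groups, read off the drawing with its labels: `Cl[C:5]#[N+:7][N-:6]c1ccccc1.[CH2:2]=[CH2:3]>>Cl[C:5]1=[N:7][N:6](c2ccccc2)[CH2:3][CH2:2]1`. As drawn, from left to right, this step is a 1,3-dipolar cycloaddition of a nitrile imine to an alkene.

On the left stands `Cl[C:5]#[N+:7][N-:6]c1ccccc1`. Its carbon end, C5, carries a chlorine atom and a triple bond to N7. N7 bears the formal plus charge and is joined to N6, which bears the formal minus charge and a phenyl group. The partner, `[CH2:2]=[CH2:3]`, is ethene: two methylene ends, C2 and C3, joined by a double bond, with hydrogen as their one kind of substituent.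

On the right stands a single molecule, `Cl[C:5]1=[N:7][N:6](c2ccccc2)[CH2:3][CH2:2]1`, with a five-membered ring made of C5, N7, N6, C3 and C2, and with no formal charges. Two bonds are new. C5-C2 joins the chlorine-bearing carbon to one methylene end, and N6-C3 joins the phenyl-bearing nitrogen to the other. No atom leaves its partner. C5-N7 is drawn triple on the left and double on the right. C2-C3 drops to a single bond.

Electronic energies in the gas phase are used throughout; each reaction energy is taken between the separate, relaxed molecules of the two sides; only the level of the energy changes: the geometries are those of B3LYP-D3(BJ)/def2-SVP. For this step the calculation gives a reaction energy of -66.3 kcal/mol at B3LYP/def2-SVP and of -72.2 kcal/mol at B3LYP-D3(BJ)/def2-SVP; the shift is -5.9 kcal/mol. Among the 323 steps counted for this class, the shift has a median of -7.1 kcal/mol, eight of ten from -9.2 kcal/mol to -5.6 kcal/mol; among those counted, this step lies inside that span. For a further step in this class, the reaction energy at B3LYP-D3(BJ)/def2-SVP is estimated as the one at B3LYP/def2-SVP less 7.1 kcal/mol; the margin is 2.1 kcal/mol (how far the span above reaches from its median); the margin tells how well the one level can stand in for the other in this class, not how accurate either is. Applied to this step, the rule turns -66.3 kcal/mol into -73.4 kcal/mol (less 7.1 kcal/mol); the calculation at B3LYP-D3(BJ)/def2-SVP has -72.2 kcal/mol, a gap of 1.2 kcal/mol, inside the margin.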